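What could a forecaster see before any calculation, and what could it not see? The drawn structures and the list of bonds that change lay open, while every energy and every distance lay hidden. The step is drawn as `[H]/[N:2]=[N:9]/[N:7](C)[CH2:4]C>>[H]/[N:2]=[N+:9](/[N-:7]C)[CH2:4]C`. On the left, N2 carries the hydrogen and a double bond to N9, N9 is joined by a single bond to N7, and N7 bears a methyl group and the ethyl group whose methylene end is C4. On the right, C4 stands on N9, which carries a positive formal charge, and N7 still bears its methyl group and carries a negative formal charge. The ethyl group moves from one nitrogen to its neighbour: C4-N7 breaks, C4-N9 forms, and N7 stays joined to N9.

What can be reasoned from that alone? The forecaster pictured C4 passing over the nitrogen pair through a bridged arrangement, partly bonded to both nitrogens at once. It reasoned that the migrating carbon would carry partial positive character at the bridge, and that nothing nearby would stabilise it. The forecaster expected the right-hand side to be strongly uphill, because creating that charge separation should cost a great deal. It argued that the barrier would be at least as large as that cost plus the price of the bridged geometry. The forecaster thought the transition state should resemble the zwitterion and lie late on the path, because that end should lie so high. It expected the breaking C4-N7 bond to be stretched well past its normal length, and it expected the forming C4-N9 bond to be slightly longer still.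

Three things now have to be known: how high the barrier is, how long the two bonds are at the top of it, and how far each has come. Energies come first. What follows is electronic energy at ωB97M-V/def2-TZVP on geometries from B3LYP-D3(BJ)/def2-SVP in the gas phase wherever nothing else is named, with each barrier counted from the minimum at the reactant end of the path. What does the step cost from end to end? The calculation finds a reaction energy in electronic energy between the minima at the two ends of the path at ωB97M-V/def2-TZVP//B3LYP-D3(BJ)/def2-SVP in the gas phase that comes to 15.7 kcal/mol. How many stages lie between those ends? The path has a single stage. And how high is the summit? The computed path has a 74.9 kcal/mol barrier in electronic energy above the minimum at the reactant end of the path at ωB97M-V/def2-TZVP//B3LYP-D3(BJ)/def2-SVP in the gas phase. The blind forecast of 55.0 kcal/mol for the barrier in electronic energy above the minimum at the reactant end of the path at ωB97M-V/def2-TZVP//B3LYP-D3(BJ)/def2-SVP in the gas phase was 19.9 kcal/mol too low.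

Next comes the geometry, one bond at a time. The bond that breaks opens with C4-N7 measuring 1.45 Å at the reactant end of the path. Stretched, it shows C4-N7 measuring 2.10 Å at the transition state. The forecast of 2.00 Å for C4-N7 was 0.10 Å too short, which counts as a hit. The bond that forms ends up as C4-N9 measuring 1.49 Å at the product end of the path. On the way to that value comes C4-N9 measuring 1.99 Å at the transition state. The forecast of 2.10 Å for C4-N9 was 0.11 Å too long, which counts as a hit. How do the two distances stand against each other? C4-N7 at the transition state, 2.10 Å, is longer than C4-N9, 1.99 Å. The forecast that C4-N9 would be the longer of the two does not hold.

Distances alone cannot say how much bonding remains, so a further measure is needed. The charges are IAO charges and the bond orders are of Wiberg's kind, in the IAO basis, at B3LYP-D3(BJ)/def2-SVP. Which atoms take up charge on the way? For the nitrogen that the ethyl group departs from, the calculation pairs N7 with a charge of -0.04 e at the reactant end of the path with N7 with a charge of -0.21 e at the transition state. The receiving nitrogen sets N9 with a charge of -0.05 e at the reactant end of the path beside N9 with a charge of 0.04 e at the transition state. What of the bonds themselves? The optimised structure has C4-N9 with a bond order of 0.36 and C4-N7 with a bond order of 0.36. Beside them stands N9-N2 with a bond order of 1.59. How far has each bond come from where it began? C4-N9 has covered 39% of the way to its product bond order, while C4-N7 has covered 64% of the way to its product bond order. At the transition state, C4-N7 is further along than C4-N9. On average the two forming and breaking bonds stand at 51% of their change in bond order at the transition state. The blind forecast that the transition state would be late does not hold: the transition state is central.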